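How far can the median of a class stand in for the barrier of one reaction that belongs to it? Before that question can be put to numbers, it has to be clear what this reaction does, and the drawings say so.

The reactant is `C[c:7]1[nH][n:2][c:6](N)[c:4]1N`, a ring of five atoms made of three carbons and two nitrogens, with a methyl group on C7 and amino groups on C6 and C4. The product is `C[C@]12NN1C(N)=C2N`. With labels the step reads `C[c:7]1[nH][n:2][c:6](N)[c:4]1N>>C[C@:7]12N[N:2]1[C:6](N)=[C:4]2N`. In the reactant C7 and N2 are both bonded to the ring nitrogen that carries a hydrogen, but not to one another. In the product they are joined: C7-N2 forms, and C7, N2 and that nitrogen then make a ring of three atoms. Nothing breaks as drawn. The product has a double bond C6-C4, while C4-C7 and C6-N2 are drawn single.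

What makes this step a member of a class, and over which reactions are the numbers of that class counted? The class is defined by the bonds that form and change their bond order (C7-N2 forms, and C4-C7 and C6-C4 and C6-N2 change their bond order), by one reactant molecule and by the RGD1 data set, computed anew at B3LYP-D3(BJ)/def2-SVP; nothing else is shared by rule. The numbers of the class are counted over the 43 reactions of this class from the RGD1 data set that we have computed anew, each with a path of our own that joins its two ends.

What is meant by an energy here? For what comes next, the level is ωB97M-V/def2-TZVP//B3LYP-D3(BJ)/def2-SVP in the gas phase and the energies are given in electronic energy, unless something else is named; a barrier is counted from the minimum at the reactant end of the path. What, then, is the anchor? The collected barriers give a median barrier of the class of 95.5 kcal/mol in electronic energy above the minimum at the reactant end of the path. How high does the upper end of the spread reach? There stands a 90th-percentile barrier of the class of 104.3 kcal/mol. And what does the bond-forming pattern cost from end to end? The card has a median reaction energy of the class of 72.7 kcal/mol in electronic energy.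

A median is a median and not this reaction's barrier. What does the card say when this reaction is taken out? In that test, the class card's estimate of 95.4 kcal/mol for the barrier in electronic energy above the minimum at the reactant end of the path at ωB97M-V/def2-TZVP//B3LYP-D3(BJ)/def2-SVP in the gas phase, made without this reaction, came out 0.1 kcal/mol too low. One miss says nothing about how the card does elsewhere; what has to be known is its error over the whole count. That test yields a mean absolute error of 6.6 kcal/mol for the card's own estimate of the barrier in electronic energy (the median of the other members), each member left out in turn.

The estimate is no calculation of this reaction. What does the path of this reaction itself give? The climb to the saddle point comes out as a barrier of 95.5 kcal/mol in electronic energy above the minimum at the reactant end of the path at ωB97M-V/def2-TZVP//B3LYP-D3(BJ)/def2-SVP in the gas phase. Between the two ends the calculation finds a reaction energy of 72.4 kcal/mol in electronic energy between the minima at the two ends of the path at ωB97M-V/def2-TZVP//B3LYP-D3(BJ)/def2-SVP in the gas phase. Where along the path does the saddle point lie? By its position, this is a central transition state.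

An energy is one thing; can the geometry of the saddle point be anchored in the same way? The distance to ask about is that of the new bond. The saddle points of the class show a median C7-N2 length of 1.88 Å at the transition states of the class, between a 10th-percentile C7-N2 length of 1.82 Å and a 90th-percentile C7-N2 length of 1.91 Å. For this case, the class card's estimate of 1.88 Å for C7-N2 at the transition state, made without this reaction, came out exactly right. The optimised saddle point of this reaction has C7-N2 measuring 1.88 Å at the transition state.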